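`C[CH:2](O)/[CH:5]=[N:1]\[CH2:7]N`

Which bonds have to be made and broken among C2, C5, C7 and H7 in `C[CH:2](O)/[CH:5]=[N:1]\[CH2:7]N>>C[CH2:2]O.N[CH:7]=[N+:1]=[CH-:5]`?

In this step, as in every member of its class, a carbon-hydrogen bond forms, a carbon-carbon bond breaks, a carbon-hydrogen bond breaks and a carbon-nitrogen single bond becomes a double bond; the members are steps that start from one molecule, all from two public data sets and recomputed here. Membership goes by the changing bonds and by which of them share an atom, not by what else the molecule bears; the largest member has 10 non-hydrogen atoms.

What is the starting molecule? It is one open chain of seven non-hydrogen atoms, with no ring. C2 bears a methyl group, a hydroxyl group and one hydrogen, and it is bonded to C5. C5 bears one hydrogen and shares a double bond with N1. N1 is bonded to C7, and as drawn C2 and C7 stand on the same side of that double bond. C7 bears an amino group, H7 and a second hydrogen.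

Which changes link these atoms? H7 is bonded to C7 in the reactant and to C2 in the product. C2-H7 forms, C2-C5 breaks and C7-H7 breaks, and C7-N1 rises to a double bond.

What are the products? The one chain gives two molecules. One is ethanol, in which the new bond gives C2 the hydrogen H7 where C5 stood. The other is a three-atom chain of C7, N1 and C5. Here C7 bears the amino group and one hydrogen, N1 stands between two double bonds with a formal positive charge, and C5 bears one hydrogen and a formal negative charge.

B3LYP-D3(BJ)/def2-SVP for energies, geometries and harmonic frequencies alike, an ideal gas at 298.15 K and 1 atm; in this class one molecule passes through the saddle point, and barriers count from the minimum at the reactant end of the path. To reach a free energy of activation the electronic barrier is corrected for zero-point energy, for thermal enthalpy and, through minus the temperature times its change, for entropy. In electronic energy the barrier is 81.4 kcal/mol, in free energy 76.6 kcal/mol: this step's correction comes to -4.8 kcal/mol. A lone molecule gives up neither its translation nor much of its rotation on the way up, so the entropy term stays small: -0.2 kcal/mol. Among 69 steps of this class the correction runs from -7.3 kcal/mol to -4.1 kcal/mol in four cases of five, with -6.3 kcal/mol as its median; the step told here lies inside that range. For a further step of the class: its electronic barrier less 6.3 kcal/mol, margin 2.2 kcal/mol: enough in at least four of five counted steps. The rule's answer for this step is 75.1 kcal/mol, the calculated barrier 76.6 kcal/mol; they part by 1.5 kcal/mol: inside the margin. This step's electronic barrier is better taken from ωB97M-V/def2-TZVP, which on the same geometries gives 90.9 kcal/mol.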